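`[N-:8]=[N+:4]=[O:3].C[C:2](C)=[CH:6]Oc1ccccc1`

The ring of reacting atoms at the saddle point has five members, O3, N4, N8, C6 and C2, and they come from the two molecules of this reaction: `[N-:8]=[N+:4]=[O:3].C[C:2](C)=[CH:6]Oc1ccccc1>>C[C:2]1(C)[O:3][N:4]=[N:8][C@@H:6]1Oc1ccccc1`. The step drawn here, read from left to right, is a 1,3-dipolar cycloaddition of nitrous oxide to an alkene. Nitrous oxide, `[N-:8]=[N+:4]=[O:3]`, is a chain of three atoms: N8 at one end carries the formal negative charge, N4 in the centre carries the formal positive charge, and O3 stands at the other end, with double bonds drawn along the chain. The alkene, `C[C:2](C)=[CH:6]Oc1ccccc1`, has its double bond between C2 and C6. C2 carries two methyl groups; C6 carries one hydrogen and the oxygen of a phenoxy group. Two bonds form, each from an end of the chain to an alkene carbon: O3-C2 joins the oxygen to the carbon with the two methyl groups, and N8-C6 joins the nitrogen to the carbon with the phenoxy group. C2-C6 drops to a single bond, and O3-N4 drops to a single bond. The product, `C[C:2]1(C)[O:3][N:4]=[N:8][C@@H:6]1Oc1ccccc1`, holds a new ring of five atoms, with no formal charge left on N4 or N8, and C6 is now a stereocentre, drawn in one configuration. The two barriers are taken from the separated molecules; one level serves throughout, B3LYP-D3(BJ)/def2-SVP, for geometries and harmonic frequencies too; free energies are for ideal gases at 1 atm each, 298.15 K; in this class two molecules meet at the saddle point. To reach a free energy of activation the electronic barrier is corrected for zero-point energy, for thermal enthalpy and, through minus the temperature times its change, for entropy. In free energy the barrier of this step reads 36.5 kcal/mol, in electronic energy 24.3 kcal/mol: they differ by the correction, +12.2 kcal/mol. By itself the entropy term is +12.2 kcal/mol: two molecules that moved freely are one unit at the saddle point, and that motion is now vibration. The corrections of 284 counted steps of the class have a median of +12.1 kcal/mol; four fifths lie from +11.7 kcal/mol to +12.7 kcal/mol; the step told here lies inside that range. Adding 12.1 kcal/mol to the electronic barrier of each of these steps gave the one in free energy to within 0.6 kcal/mol in at least four cases in five: the margin to keep. This step's own sum, 36.4 kcal/mol, misses the computed 36.5 kcal/mol by 0.1 kcal/mol: inside the margin.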